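Which groups sit on or next to the reacting atoms? One molecule is `C[N-:1][N+:7]#[C:9]C(F)(F)F`, the other is `C[Se][CH:4]=[CH2:6]`, and the product as drawn is `C[Se][C@@H:4]1[C:9](C(F)(F)F)=[N:7][N:1](C)[CH2:6]1`.

As drawn, from left to right, this step is a 1,3-dipolar cycloaddition of a nitrile imine to an alkene.

What stands at the reacting atoms of the nitrile imine? These atoms are N1, N7 and C9, a chain of three. N1 bears a methyl group and the formal negative charge. N7 stands in the middle of the chain, bears the formal positive charge and carries no substituent. C9 is joined to N7 by a triple bond and bears the trifluoromethyl group, with its three fluorine atoms on the carbon next to C9.

And at the alkene? Its double bond joins C4 and C6. C4 bears one hydrogen and a selenium atom, and that selenium carries a methyl group. C6 is a methylene end, with two hydrogens and no other substituent.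

Which atoms of the two molecules become joined? The labels pair the ends of the chain with the ends of the double bond. Two bonds form: C9-C4 and N1-C6. The carbon with the trifluoromethyl group is thereby linked to the carbon with the selenium atom, and the nitrogen with the methyl group to the methylene end.

What becomes of the multiple bonds? C9-N7 drops to a double bond. C4-C6 drops to a single bond.

What is new in the product? It holds a five-membered ring of C4, C9, N7, N1 and C6, and it is drawn with formal charges on none of its atoms. C9 now bears the trifluoromethyl group, C4 and a double bond to N7. N1 bears its methyl group, N7 and C6. C4 is a stereocentre, with its hydrogen, its selenium atom, C9 and C6.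

Counted from the separated molecules; in this class two molecules meet at the saddle point; all at B3LYP-D3(BJ)/def2-SVP, geometries and harmonic frequencies too, as ideal gases at 298.15 K and 1 atm each. From electronic to Gibbs free energy a barrier adds three changes: zero-point energy, thermal enthalpy, and entropy times minus the temperature. A correction of +14.3 kcal/mol leads from 2.7 kcal/mol in electronic energy to 17.0 kcal/mol in free energy. Two molecules become one unit at the saddle point, so free motion turns into vibration: the entropy term alone comes to +13.8 kcal/mol. 176 reactions of the class are counted: their median correction is +13.2 kcal/mol, and four of five run from +12.5 kcal/mol to +14.3 kcal/mol; here it lies at the upper end of that range. For a further reaction of the class: its electronic barrier plus 13.2 kcal/mol, margin 1.1 kcal/mol: enough in at least four of five counted reactions. For this reaction the sum is 15.9 kcal/mol, the computed barrier 17.0 kcal/mol: a gap of 1.1 kcal/mol, inside the margin.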